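Start with the groups you can read off the reaction as drawn: `O=c1o[cH:9][cH:4][cH:3][c:1]1C(F)(F)F.COB(OC)[C:7]#[CH:2]>>COB(OC)[C:7]1=[CH:2][C@:1]2(C(F)(F)F)C(=O)O[C@H:9]1[CH:4]=[CH:3]2`. As drawn, from left to right, this step is a Diels-Alder reaction of a 2-pyrone with an alkyne. What sits on the reacting atoms of the pyrone `O=c1o[cH:9][cH:4][cH:3][c:1]1C(F)(F)F`? C1 bears the trifluoromethyl group and stands next to the ring's carbonyl carbon. C3 and C4 each carry one hydrogen. C9 carries one hydrogen too, and it is bonded to the ring oxygen, which links it to that carbonyl carbon. And the alkyne `[CH:2]#[C:7]B(OC)OC`? Its two carbons are C7 and C2. C7 bears a boron atom with two methoxy groups on it, and C2 is the terminal carbon, with one hydrogen. Which end of the alkyne meets which end of the pyrone? You can read that from the labels. C1-C2 forms, so the terminal carbon binds the carbon that bears the trifluoromethyl group. C9-C7 forms, so the boron-bearing carbon binds the carbon next to the ring oxygen. What happens to the other bonds? C2-C7 drops from a triple to a double bond. Inside the pyrone ring, C1-C3 drops to a single bond, C4-C9 drops to a single bond, and C3-C4 rises to a double bond. What is new in the product `COB(OC)[C:7]1=[CH:2][C@@:1]2(C(F)(F)F)[CH:3]=[CH:4][C@@H:9]1OC2=O`? C1 and C9 are now bridgeheads, joined by three bridges of two atoms each: C2 and C7, C3 and C4, and the carbonyl carbon with the ring oxygen. C1 now bears four carbon neighbours, and the boron group stands on C7, a carbon of the new double bond. Both barriers are electronic energies in the gas phase, counted from the separated molecules, on geometries from B3LYP-D3(BJ)/def2-SVP. At B3LYP/def2-SVP this step's barrier is 25.0 kcal/mol, at B3LYP-D3(BJ)/def2-SVP 14.5 kcal/mol: a move by -10.5 kcal/mol. Eight of ten of the 77 steps of its class computed alike show a move between -11.0 kcal/mol and -8.9 kcal/mol, with a median of -10.0 kcal/mol: this step lies inside that span. In eight of ten or more of these steps the class's median, added to the barrier at B3LYP/def2-SVP, gave the barrier at B3LYP-D3(BJ)/def2-SVP to within 1.1 kcal/mol: on a next step of the class computed alike allow for that much. This step's own sum, 15.0 kcal/mol, misses its barrier at B3LYP-D3(BJ)/def2-SVP by 0.5 kcal/mol: within the allowance; with nothing added the two barriers lie 10.5 kcal/mol apart; this step is one of the 77 steps counted.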